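`COC(=O)CC(C)(C)[c:1]1[n:7][s:2][c:9](=O)[o:3]1`

Start with what you can see on the ring. C1 carries a quaternary carbon with two methyl groups and a methylene, and that methylene carries the ester group. C1 is also bonded to N7 and to O3. S2 sits between N7 and C9, and C9 bears the exocyclic oxygen. The ring has five atoms. Here is the step as drawn: `COC(=O)CC(C)(C)[c:1]1[n:7][s:2][c:9](=O)[o:3]1>>COC(=O)CC(C)(C)[C:1]#[N+:7][S-:2].O=[C:9]=[O:3]`. As drawn, from left to right, this step is a loss of carbon dioxide from a 1,3,4-oxathiazol-2-one to a nitrile sulfide. Which bonds go? C1-O3 and S2-C9 break, and on the right you find C1-N7 drawn as a triple bond.

What would you expect from these structures? The forecaster reasoned that the ring holds some delocalisation and that both breaking bonds are strong. It thought the saturated alkyl group on C1 could not conjugate with the forming nitrile sulfide. It judged the distant ester group to be a spectator. The product was expected to be a high-energy dipole with a weak nitrogen-sulfur linkage. And the balance of the step? The forecaster reasoned that carbon dioxide would supply a large driving force. It expected the lost ring delocalisation and the instability of the nitrile sulfide to offset that force. It concluded that the two effects would nearly cancel and leave the step mildly exothermic.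

Before any energy, fix the convention: unless something else is named, an energy here is an electronic energy at ωB97M-V/def2-TZVP on geometries from B3LYP-D3(BJ)/def2-SVP in the gas phase, and a barrier is counted from the reactant at its lowest located minimum. How high is the climb? The calculation gives a 39.6 kcal/mol barrier in electronic energy above the reactant at its lowest located minimum at ωB97M-V/def2-TZVP//B3LYP-D3(BJ)/def2-SVP in the gas phase. The blind forecast of 33.0 kcal/mol for the barrier in electronic energy above the reactant at its lowest located minimum at ωB97M-V/def2-TZVP//B3LYP-D3(BJ)/def2-SVP in the gas phase was 6.6 kcal/mol too low.

Now go through the kinds of energy, one at a time. Next stands a 37.5 kcal/mol barrier in electronic energy with zero-point energy above the reactant at its lowest located minimum at ωB97M-V/def2-TZVP//B3LYP-D3(BJ)/def2-SVP in the gas phase. Then comes a 38.1 kcal/mol barrier in enthalpy above the reactant at its lowest located minimum at ωB97M-V/def2-TZVP//B3LYP-D3(BJ)/def2-SVP in the gas phase. The free energy of activation is the difference in free energy between the saddle point and the reactant, the quantity that sets the rate of the step. For the harmonic case you get a 36.3 kcal/mol barrier in free energy (harmonic, 1 atm) above the reactant at its lowest located minimum at ωB97M-V/def2-TZVP//B3LYP-D3(BJ)/def2-SVP in the gas phase. The treatment of low modes brings you to a 36.7 kcal/mol barrier in free energy (low modes after Grimme, 1 atm) above the reactant at its lowest located minimum at ωB97M-V/def2-TZVP//B3LYP-D3(BJ)/def2-SVP in the gas phase. The standard state is the last choice: here stand a 36.3 kcal/mol barrier in free energy (harmonic, 1 M) above the reactant at its lowest located minimum at ωB97M-V/def2-TZVP//B3LYP-D3(BJ)/def2-SVP in the gas phase and a 36.7 kcal/mol barrier in free energy (low modes after Grimme, 1 M) above the reactant at its lowest located minimum at ωB97M-V/def2-TZVP//B3LYP-D3(BJ)/def2-SVP in the gas phase.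

From where do you count? Move the start and you read a 39.6 kcal/mol barrier in electronic energy above the minimum at the reactant end of the path at ωB97M-V/def2-TZVP//B3LYP-D3(BJ)/def2-SVP in the gas phase.

Where does the step lead? Here you meet a reaction energy of 8.1 kcal/mol in electronic energy between the minima at the two ends of the path at B3LYP-D3(BJ)/def2-SVP in the gas phase. Next comes a reaction energy of 16.9 kcal/mol in electronic energy between the minima at the two ends of the path at ωB97M-V/def2-TZVP//B3LYP-D3(BJ)/def2-SVP in the gas phase. The step closes with a reaction energy of 23.5 kcal/mol in electronic energy between the separate, relaxed molecules of the two sides at ωB97M-V/def2-TZVP//B3LYP-D3(BJ)/def2-SVP in the gas phase. The blind forecast of -4.0 kcal/mol for the reaction energy in electronic energy between the separate, relaxed molecules of the two sides at ωB97M-V/def2-TZVP//B3LYP-D3(BJ)/def2-SVP in the gas phase was 27.5 kcal/mol too low.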